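The question is which bonds change as this open chain closes to a ring, and how far the barrier of that step depends on the kind of calculation. In `CC(C)(C)O[C:9](=[CH2:7])[CH-:4][N+:3](C)=[CH2:5]>>CC(C)(C)O[C:9]1=[CH:4][N:3](C)[CH2:5][CH2:7]1`, a tert-butoxy group sits through its oxygen on C9, and a methyl group sits on N3. As drawn, from left to right, this step is a 1,5-electrocyclisation of a C-vinyl azomethine ylide.

The reactant has a chain of five atoms, C7, C9, C4, N3 and C5, and the oxygen and the methyl group are its two branches. Both ends of that chain are methylene carbons: C7 is double-bonded to C9, and C5 is double-bonded to N3. Between the two double bonds stands C4, which bears one hydrogen and the formal negative charge. N3 bears the formal positive charge, and its three neighbours are C5, C4 and the methyl carbon. C9 bears no hydrogen, and its three neighbours are C7, C4 and the oxygen of the tert-butoxy group. The molecule as drawn is neutral overall, with its two formal charges on adjacent atoms.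

The one bond that forms is C5-C7, which joins the two methylene ends. In the same step, C9-C7 drops to a single bond, C4-C9 rises to a double bond, and N3-C5 drops to a single bond. No bond breaks.

The product is a neutral five-membered ring of one nitrogen and four carbons. In it, C5 and C7 are methylene carbons bonded to each other, C4 keeps its hydrogen at the ring double bond to C9, and N3 is an uncharged nitrogen bearing the methyl group.

On geometries from B3LYP-D3(BJ)/def2-SVP throughout: electronic energies in the gas phase, with barriers from the reactant at its lowest located minimum. At B3LYP/def2-SVP this step's barrier is 10.2 kcal/mol, at B3LYP-D3(BJ)/def2-SVP 10.1 kcal/mol: a move by -0.1 kcal/mol. For that change the class's median is -0.5 kcal/mol over 93 steps computed alike; eight of ten lie between -1.0 kcal/mol and +0.1 kcal/mol; this step lies inside that span. A small median move, -0.5 kcal/mol: what counts on a next step of this class computed alike is the allowance, 0.6 kcal/mol around the barrier at B3LYP/def2-SVP with the median added: it held in eight of ten or more of these steps. On this step itself 10.2 kcal/mol with the median added gives 9.7 kcal/mol, 0.4 kcal/mol from the 10.1 kcal/mol at B3LYP-D3(BJ)/def2-SVP: within that allowance; without the median added the miss is 0.1 kcal/mol; this step is itself among the 93 steps counted.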